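Problem. A secondary alcohol on a cyclopropane ring gives up dihydrogen and leaves a ketone: `CC1(O)CC1(C)[CH:4](C)[OH:3]>>CC1(O)CC1(C)[C:4](C)=[O:3].[H][H]`. How high is the barrier for this step, and what kind of transition state does it have? As to the convention, what follows is electronic energy at B3LYP-D3/TZVP in the gas phase wherever nothing else is named, with each barrier counted from the reactant as the data set optimised it on its own. The energies are the RGD1 data set's own, at B3LYP-D3/TZVP; the set assigned the saddle point to this reaction with a trained classifier and reports no path followed from it at a DFT level; bond orders and charges are ours, at B3LYP-D3(BJ)/def2-SVP on the data set's geometries.

Solution. Read the drawn structures side by side. In the reactant `C[CH:4]([OH:3])C1(C)CC1(C)O`, C4 carries a methyl group, the hydrogen H4, the hydroxyl oxygen O3 and a ring carbon that itself bears a methyl group. O3 carries H3. In the products `C[C:4](=[O:3])C1(C)CC1(C)O` and `[H][H]`, both hydrogens are gone from the organic part and are bonded to each other. C4-H4 breaks, O3-H3 breaks, H3-H4 forms, and C4-O3 rises to a double bond. The four reacting atoms C4, H4, H3 and O3 make a ring of four at the saddle point. The other hydroxyl group, on the cyclopropane ring, is drawn alike on both sides.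

What would one make of this from the structures alone? The forecaster reasoned that a four-membered ring gives poor overlap for two hydrogens that must come close while each is still partly attached. It expected the barrier to be beyond what ordinary heating would supply. The forecaster thought that the alkyl groups on C4 should stabilise the growing carbonyl and so take a small amount off the barrier. The forecaster judged that the ring and its hydroxyl group were too remote to take part in the bonding.

The calculation gives a barrier in electronic energy at B3LYP-D3/TZVP in the gas phase (above the reactant as the data set optimised it on its own) that comes to 81.8 kcal/mol. On the height of the barrier: the blind forecast of 78.0 kcal/mol for the barrier in electronic energy at B3LYP-D3/TZVP in the gas phase (above the reactant as the data set optimised it on its own) was 3.8 kcal/mol too low. The two sides of the reaction differ by a reaction energy of 14.6 kcal/mol in electronic energy at B3LYP-D3/TZVP in the gas phase (between the molecules of the two sides, each as the data set optimised it on its own). For the way back, adding dihydrogen to the ketone, the calculation gives a reverse barrier in electronic energy at B3LYP-D3/TZVP in the gas phase (above the separate products, each as the data set optimised it on its own) that comes to 67.2 kcal/mol.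

Next, the geometry of the four-membered ring. The forecaster expected the bond from carbon to H4 to be stretched a good deal, since H4 should have to reach across to H3. The forecaster pictured the bond from oxygen to H3 as the more polar one, and it expected the ring to keep that bond only moderately stretched.

In the calculation the saddle point shows 1.01 Å for H3-H4 and 1.52 Å for C4-H4 and 1.34 Å for O3-H3 at the transition state. On the bond from carbon to hydrogen: the forecast of 1.45 Å for C4-H4 was 0.07 Å too short, which counts as a hit. On the bond from oxygen to hydrogen: the forecast of 1.25 Å for O3-H3 was 0.09 Å too short, which counts as a hit.

How far has each bond changed at the saddle point? A word on terms: by bond order is meant the Wiberg bond order in the IAO basis, by charge the IAO charge, at B3LYP-D3(BJ)/def2-SVP on the data set's geometries. For the two breaking bonds, C4-H4 stands at 61% of its change in bond order at the transition state, and O3-H3 stands at 73% of its change in bond order. For the new bond between the hydrogens, H3-H4 stands at 28% of its change in bond order. Set against either breaking bond, C4-H4 is further along than H3-H4 at the transition state, and at the transition state, O3-H3 is further along than H3-H4. The carbonyl is seen in a bond order of 1.11 for C4-O3 at the transition state. The charges tell what the two hydrogens are like there: the calculation gives H4 with a charge of -0.10 e and H3 with a charge of 0.33 e.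

That leaves the kind of transition state. Over the ring, on average the three forming and breaking bonds stand at 54% of their change in bond order, and this is a central transition state.

In short: a barrier of 81.8 kcal/mol in electronic energy at B3LYP-D3/TZVP in the gas phase (above the reactant as the data set optimised it on its own); a central transition state.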